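The drawing first, for later me: `C/[N+:9]([CH2-:8])=[CH:3]/c1ccccc1.C[C:1]#[C:6]Br>>C[N:9]1[CH2:8][C:6](Br)=[C:1](C)[C@H:3]1c1ccccc1`.

The forecaster's first thought on seeing it was that this step should be strongly exothermic, since two pi bonds would be traded for two sigma bonds. It reasoned that such a release of energy should push the transition state early, with long forming bonds.

The step drawn here, read from left to right, is a 1,3-dipolar cycloaddition of an azomethine ylide to an alkyne.

Partner A is `[CH2-:8]/[N+:9](C)=[CH:3]\c1ccccc1`, which bears C3, C8 and N9, and partner B is `C[C:1]#[C:6]Br`, which bears C1 and C6.

Reading the drawing atom by atom: C3 carries the phenyl group and a double bond to N9, N9 carries a methyl group and the formal positive charge, and C8 is a bare methylene end with the formal negative charge. On the other molecule, C1 carries the methyl group, C6 carries the bromine, and a triple bond joins them. Two bonds form, C3-C1 and C8-C6, and they close a ring of five atoms in the product: N9, C8, C6, C1 and C3. In that ring C1 and C6 are joined by a double bond, and N9 sits between C3 and C8 with single bonds to both.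

Now the barrier and the lengths, as they looked from the structures alone. The forecaster judged partner B to be only weakly activated. It reasoned that the bromine should lower the acceptor orbital of partner B a little and that the methyl group should be mildly donating. The forecaster concluded that the barrier should still stay low. For the lengths, the forecaster argued that the unsubstituted C8 should be the more nucleophilic end of partner A. It also argued that the bromine should make C6 the better acceptor site. C8-C6 was thought to be the shorter of the two forming bonds. The forecaster reasoned that the phenyl group on C3 and the methyl group on C1 should keep C3-C1 longer.

On to the calculation. The path runs in one stage.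

The optimised saddle point has C8-C6 at 2.39 Å at the transition state. The forecast of 2.20 Å for C8-C6 turned out 0.19 Å too short.

On the phenyl side, the same structure has C3-C1 at 2.70 Å. The forecast of 2.45 Å for C3-C1 turned out 0.25 Å too short.

Side by side, C3-C1 at the transition state, 2.70 Å, is longer than C8-C6, 2.39 Å. The closed ring has C8-C6 at 1.50 Å at the product end of the path and C3-C1 at 1.53 Å.

Lengths alone leave open how far the electrons have moved, and for that I need a definition. By bond order is meant the Wiberg bond order in the IAO basis, by charge the IAO charge, at B3LYP-D3(BJ)/def2-SVP.

The two new bonds stand at a C8-C6 bond order of 0.23 at the transition state and a C3-C1 bond order of 0.14. Among the bonds already present, the saddle point has a C3-N9 bond order of 1.29, a C8-N9 bond order of 1.35 and a C1-C6 bond order of 2.57. C3-C1 has made 14% of its change in bond order, and C8-C6 has made 22% of its change in bond order. The two forming bonds have made 18% of their change in bond order on average. The blind forecast that the transition state would be early holds: this is an early transition state.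

Which way does the charge go? Partner A has given up 0.16 e of charge at the transition state, and partner B has taken up 0.16 e of charge at the transition state. Atom by atom, start with C8 with a charge of -0.33 e at the reactant end of the path and go on to C8 with a charge of -0.26 e at the transition state. The other end of partner A pairs C3 with a charge of -0.19 e at the reactant end of the path with C3 with a charge of -0.13 e at the transition state.

The orbitals of the separate partners come next. One pairing puts the HOMO of partner A at -4.4 eV at B3LYP-D3(BJ)/def2-SVP opposite the LUMO of partner B at 0.3 eV at B3LYP-D3(BJ)/def2-SVP. The reverse pairing puts the HOMO of partner B at -6.9 eV at B3LYP-D3(BJ)/def2-SVP opposite the LUMO of partner A at -1.0 eV at B3LYP-D3(BJ)/def2-SVP. The gap from the HOMO of partner A to the LUMO of partner B at B3LYP-D3(BJ)/def2-SVP, 4.7 eV, is smaller than the gap from the HOMO of partner B to the LUMO of partner A at B3LYP-D3(BJ)/def2-SVP, 5.9 eV.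

Now the energies, starting with what it costs to bend each partner into shape. Unless the sentence names something else, read every energy as electronic energy at PBE0-D3(BJ)/def2-TZVP on geometries from B3LYP-D3(BJ)/def2-SVP in the gas phase and every barrier as measured from the complex of the two partners. The electronic distortion energy of partner B at B3LYP-D3(BJ)/def2-SVP in the gas phase, 9.1 kcal/mol, is larger than that of partner A, 4.7 kcal/mol. Against that cost stands an electronic interaction energy of -14.7 kcal/mol between the two distorted partners at the transition state at B3LYP-D3(BJ)/def2-SVP in the gas phase. Over the whole step, the calculation gives a reaction energy that comes to -85.3 kcal/mol between the minima at the two ends of the path, in electronic energy at PBE0-D3(BJ)/def2-TZVP//B3LYP-D3(BJ)/def2-SVP in the gas phase.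

Last comes the height of the saddle point, with a barrier that comes to 7.1 kcal/mol above the complex of the two partners, in electronic energy at PBE0-D3(BJ)/def2-TZVP//B3LYP-D3(BJ)/def2-SVP in the gas phase. The blind forecast of 13.0 kcal/mol for the barrier in electronic energy above the complex of the two partners at PBE0-D3(BJ)/def2-TZVP//B3LYP-D3(BJ)/def2-SVP in the gas phase turned out 5.9 kcal/mol too high.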